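`CC(=O)[C:9]#[N+:8][O-:3].C[C:6](C#N)=[CH2:7]`

The question: how far along its path does the saddle point of this step lie, and where does that place it among the steps of its class?

The ring of atoms in which the bonds change is made up of C9, N8, O3, C7 and C6, a ring of five atoms at the saddle point, and it is read from the reaction `CC(=O)[C:9]#[N+:8][O-:3].C[C:6](C#N)=[CH2:7]>>CC(=O)[C:9]1=[N:8][O:3][CH2:7][C@:6]1(C)C#N`. As drawn, from left to right, this step is a 1,3-dipolar cycloaddition of a nitrile oxide to an alkene.

The nitrile oxide is `CC(=O)[C:9]#[N+:8][O-:3]`. Its reacting chain runs from C9 through N8 to O3: C9 is triple-bonded to N8, N8 carries the formal positive charge, and O3, singly bonded to N8, carries the formal negative charge. Beyond that chain, C9 bears an acetyl group, so the carbonyl carbon of that group sits directly on the reacting carbon.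

The alkene is `[CH2:7]=[C:6](C)C#N`. Its double bond joins C6 and C7. C7 is a methylene end with two hydrogens and no other group. C6 bears a methyl group and a cyano group, so C6 has no hydrogen.

The product is `CC(=O)[C:9]1=[N:8][O:3][CH2:7][C@:6]1(C)C#N`. Two bonds form: C9-C6 joins the carbon of the nitrile oxide to the substituted alkene carbon, and O3-C7 joins the oxygen to the methylene end. In the same step, C9-N8 drops to a double bond and C6-C7 drops to a single bond. N8-O3 is drawn as a single bond on both sides, and the product as drawn carries no formal charges on N8 and O3.

The acetyl group stays on C9, now a ring carbon double-bonded to N8. The methyl and cyano groups stay on C6, which now has four carbon neighbours: C9, C7, the methyl carbon and the cyano carbon. C7 keeps its two hydrogens and is bonded to O3 and C6. So one forming bond, C9-C6, links the two carbons that bear groups, and the other, O3-C7, links the oxygen to the carbon that bears none.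

How far a bond has come means the share that it has made of its change in Wiberg bond order between the path's two ends; energies are electronic, at B3LYP-D3(BJ)/def2-SVP, in the gas phase, counted from the complex of the two partners. 18.6 kcal/mol is the barrier, -30.7 kcal/mol the reaction energy. The saddle point in numbers: C9-C6 2.22 Å (bond order 0.28) and O3-C7 2.25 Å (bond order 0.26). There the two forming bonds have come 29% of their way on the mean; in its class, 1,461 steps computed alike, the median is 26% and eight of ten lie between 21% and 31%: this step lies inside that span. Halved at the median of their reaction energies, -34.6 kcal/mol, these steps show a median of 24% at the saddle points of the more downhill half and of 29% in the other half: in this class the bonds have come less far at the saddle points of the more downhill steps; this step is of the less downhill half. Three classes, computed alike and ordered by their median reaction energies, each with that median and, behind it, the median of how far the bonds have come at its saddle points: this step's own class, 1,461 steps: -34.6 kcal/mol, 26%; 174 steps of the kind a 6 pi electrocyclic ring closure: -22.7 kcal/mol, 40%; 42 steps of the kind a Chugaev elimination: +2.6 kcal/mol, 45%. On a next step of this step's class allow for 5 points to either side of the class's median: eight of ten or more of its steps lie within that; less far the more downhill that next step is. For steps of this kind the more reliable ωB97M-V/def2-TZVP puts the reaction energy about 10 kcal/mol lower than B3LYP-D3(BJ)/def2-SVP does, which would make it about -41 kcal/mol for this step. At ωB97M-V/def2-TZVP the median reaction energy for this step's class would be about -45 kcal/mol in place of -34.6 kcal/mol.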